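`CC[C:1]1([C:2](=O)[N:7]=[N+:3]=[N-:9])CCCC1`

On the left side, C1 is a member of a five-membered all-carbon ring and carries an ethyl group; its remaining bond goes to the carbonyl carbon C2, and C2 carries the azide chain N7, N3, N9 in `CC[C:1]1([C:2](=O)[N:7]=[N+:3]=[N-:9])CCCC1`. The whole step as drawn is `CC[C:1]1([C:2](=O)[N:7]=[N+:3]=[N-:9])CCCC1>>CC[C:1]1([N:7]=[C:2]=O)CCCC1.[N:3]#[N:9]`. As drawn, from left to right, this step is a Curtius rearrangement.

The starting molecule is an acyl azide. C2 has its oxygen and a single bond to N7, N7 has a double bond to N3, N3 bears the formal positive charge, and the end atom N9 bears the formal negative charge. Two molecules stand on the right. One is the isocyanate `CC[C:1]1([N:7]=[C:2]=O)CCCC1`, and the other is dinitrogen `[N:3]#[N:9]`, in which N3 and N9 are joined by a triple bond and neither bears a formal charge. New on the product side is the single bond C1-N7. C1-C2 and N7-N3 break. C2-N7 rises to a double bond. N7 has C1 and C2 as its two neighbours, and C2 stands between N7 and the oxygen, with a double bond on each side.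

By reaction energy is meant the difference between the separate, relaxed molecules of the two sides; only the level of the energy changes: the geometries are those of B3LYP-D3(BJ)/def2-SVP; electronic energies in the gas phase are used throughout. For this step the calculation gives a reaction energy of -45.8 kcal/mol at B3LYP-D3(BJ)/def2-SVP and of -55.3 kcal/mol at ωB97M-V/def2-TZVP; that is a shift of -9.5 kcal/mol. Over 224 counted steps of this class, the median shift is -9.1 kcal/mol, with eight of ten between -9.6 kcal/mol and -8.6 kcal/mol; this step, one of those counted, lies inside that span. With a further step of this class in hand, the estimate of the reaction energy at ωB97M-V/def2-TZVP is the value at B3LYP-D3(BJ)/def2-SVP less 9.1 kcal/mol, allowing 0.5 kcal/mol, that span's farthest reach from its median; that margin is on the change of level alone. On this step: -45.8 kcal/mol less 9.1 kcal/mol gives -54.9 kcal/mol, against -55.3 kcal/mol at ωB97M-V/def2-TZVP; the difference, 0.4 kcal/mol, is inside the margin.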